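The bonds to make and break can be read straight off `COC[C:3](C1CCCC1)=[O+:9][BH3-:4]>>COC[C@@H:3](C1CCCC1)[O:9][BH2:4]`: H4-C3 forms and B4-H4 breaks. The step drawn here, read from left to right, is a hydride shift from boron to carbon in the Lewis adduct of a borane and a carbonyl compound. On the left, B4 carries three hydrogens, H4 among them, and it is bonded to O9, which bears a formal positive charge, while B4 bears a formal negative one. C3 holds a methoxymethyl group and a five-membered carbon ring, and C3-O9 is drawn double. In the product, C3-O9 drops to a single bond, both formal charges are gone, and C3 has become a stereocentre. How high is the pass that H4 has to cross? And if one saddle point can be quoted in several ways, how far apart do those figures lie?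

Here the level is ωB97M-V/def2-TZVP//B3LYP-D3(BJ)/def2-SVP in the gas phase, energies are told in electronic energy and a barrier is measured from the reactant at its lowest located minimum, save where something else is named. The hydrogen transfer has to pass a 17.1 kcal/mol barrier at ωB97M-V/def2-TZVP//B3LYP-D3(BJ)/def2-SVP in the gas phase, in electronic energy, above the reactant at its lowest located minimum. With zero-point energy counted, the step stands at a 16.6 kcal/mol barrier at ωB97M-V/def2-TZVP//B3LYP-D3(BJ)/def2-SVP in the gas phase, in electronic energy with zero-point energy, above the reactant at its lowest located minimum. The enthalpy of activation is the difference in enthalpy between the saddle point and the reactant. As an enthalpy, the step costs a 16.3 kcal/mol barrier at ωB97M-V/def2-TZVP//B3LYP-D3(BJ)/def2-SVP in the gas phase, in enthalpy, above the reactant at its lowest located minimum. Free energy is the next figure a chemist asks for, and here the step faces a 17.0 kcal/mol barrier at ωB97M-V/def2-TZVP//B3LYP-D3(BJ)/def2-SVP in the gas phase, in free energy (harmonic, 1 atm), above the reactant at its lowest located minimum. A different treatment of the low modes gives a 17.0 kcal/mol barrier at ωB97M-V/def2-TZVP//B3LYP-D3(BJ)/def2-SVP in the gas phase, in free energy (low modes after Grimme, 1 atm), above the reactant at its lowest located minimum. Turning to the other standard state, the harmonic treatment brings a 17.0 kcal/mol barrier at ωB97M-V/def2-TZVP//B3LYP-D3(BJ)/def2-SVP in the gas phase, in free energy (harmonic, 1 M), above the reactant at its lowest located minimum. With the low modes handled the other way, that standard state brings a 17.0 kcal/mol barrier at ωB97M-V/def2-TZVP//B3LYP-D3(BJ)/def2-SVP in the gas phase, in free energy (low modes after Grimme, 1 M), above the reactant at its lowest located minimum.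

Now keep the structures as they are and change only the method used for the energy. With the saddle point and the minima on both sides kept as optimised at B3LYP-D3(BJ)/def2-SVP, the barrier in electronic energy above the reactant at its lowest located minimum in the gas phase comes to 18.9 kcal/mol at B3LYP-D3(BJ)/def2-SVP, 16.8 kcal/mol at M06-2X/6-311+G(d,p), 18.3 kcal/mol at PBE0-D3(BJ)/def2-SVP, 17.1 kcal/mol at PBE0-D3(BJ)/def2-TZVP and 17.1 kcal/mol at ωB97M-V/def2-TZVP. Set against the level that produced the geometry, the first comparison runs like this: going from B3LYP-D3(BJ)/def2-SVP to M06-2X/6-311+G(d,p)//B3LYP-D3(BJ)/def2-SVP, in electronic energy in the gas phase, lowers the barrier, counted from the reactant at its lowest located minimum, by 2.1 kcal/mol. For the next method on the list, going from B3LYP-D3(BJ)/def2-SVP to PBE0-D3(BJ)/def2-SVP//B3LYP-D3(BJ)/def2-SVP, in electronic energy in the gas phase, moves the barrier, counted from the reactant at its lowest located minimum, by 0.6 kcal/mol: the two values count as about the same. With the basis set enlarged, going from B3LYP-D3(BJ)/def2-SVP to PBE0-D3(BJ)/def2-TZVP//B3LYP-D3(BJ)/def2-SVP, in electronic energy in the gas phase, lowers the barrier, counted from the reactant at its lowest located minimum, by 1.8 kcal/mol.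

The step ends in `[BH2:4][O:9][C@@H:3](COC)C1CCCC1`, with the former H4 bonded to C3 and B4 bonded to O9. The step has a reaction energy of -33.3 kcal/mol at ωB97M-V/def2-TZVP//B3LYP-D3(BJ)/def2-SVP in the gas phase, in electronic energy, between the minima at the two ends of the path. It also has a reaction energy of -32.8 kcal/mol at B3LYP-D3(BJ)/def2-SVP in the gas phase, in electronic energy, between the minima at the two ends of the path.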